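What can be read off the drawing before anything is computed? The hydroxymethyl member is `C/[N+:6]([O-:1])=[CH:3]/c1ccc(F)cc1.C[C:5]#[C:4]CO>>C[N:6]1[O:1][C:5](C)=[C:4](CO)[C@H:3]1c1ccc(F)cc1`. C3 carries the fluorophenyl ring and a hydrogen, N6 carries a methyl group, and O1 is the negatively charged oxygen on N6. This partner is a nitrone, the same in both members. The triple bond of the alkyne lies between C4 and C5: C5 bears a methyl group and C4 bears the hydroxymethyl group. C3-C4 forms and O1-C5 forms, and a five-membered ring closes. The other member changes one group: its alkyne is `C[C:5]#[C:4]C(F)(F)F`, with the trifluoromethyl group in the same place on C4. The change therefore sits directly on an atom that gains a bond.

What would one expect from these structures alone? The forecaster reasoned that the trifluoromethyl group would pull electron density out of the triple bond. It argued that this would lower the alkyne's empty orbital and tighten the interaction with the nitrone's filled orbital. The forecaster judged the hydroxymethyl group close to electronically neutral, and it expected that alkyne to stay a poor acceptor. It thought that the hydroxyl could reach toward O1 at the transition state and recover part of the difference. The forecaster expected the lower barrier for the trifluoromethyl member, with the gap kept in check by that contact.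

For the energies that follow, the level is ωB97M-V/def2-TZVP//B3LYP-D3(BJ)/def2-SVP in the gas phase, the energies are given in electronic energy and a barrier is counted from the separated molecules, unless something else is named. The blind forecast that the trifluoromethyl member would have the lower barrier holds: the barrier in electronic energy above the separated molecules at ωB97M-V/def2-TZVP//B3LYP-D3(BJ)/def2-SVP in the gas phase for the trifluoromethyl member, 9.9 kcal/mol, is lower than that for the hydroxymethyl member, 14.7 kcal/mol. Now the size of the gap. The blind forecast of 2.0 kcal/mol for the gap by which the trifluoromethyl member would lie below the other, both barriers taken in electronic energy above the separated molecules at ωB97M-V/def2-TZVP//B3LYP-D3(BJ)/def2-SVP in the gas phase, came out 2.8 kcal/mol too small. How far apart do the two barriers lie? In the calculation, the barrier in electronic energy above the separated molecules at ωB97M-V/def2-TZVP//B3LYP-D3(BJ)/def2-SVP in the gas phase of the hydroxymethyl member lies 4.8 kcal/mol above that of the trifluoromethyl member.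

An energy gap leaves the saddle point itself still to be examined. The changed group stands on C4. The next bond to ask about is C3-C4, the new bond at that carbon. How long is it at the saddle point? The optimised structures have C3-C4 at 2.21 Å at the transition state of the hydroxymethyl member and C3-C4 at 2.24 Å at the transition state of the trifluoromethyl member. What of O1-C5, and of how evenly the two new bonds develop? Bond orders are Wiberg bond orders in the IAO basis, at B3LYP-D3(BJ)/def2-SVP. The two members are about the same in the O1-C5 distance, the mean share of their change in bond order that the two forming bonds have made and the synchronicity, all at the transition state. In the trifluoromethyl member, how do the two new bonds stand against each other? O1-C5 and C3-C4 are about equally far along at the transition state of the trifluoromethyl member. And where on the path does the saddle point lie? The transition state is early in both members.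

Where does the step end, once the ring is closed? The reaction energy in electronic energy between the separate, relaxed molecules of the two sides at ωB97M-V/def2-TZVP//B3LYP-D3(BJ)/def2-SVP in the gas phase for the hydroxymethyl member, -48.9 kcal/mol, is higher than that for the trifluoromethyl member, -53.1 kcal/mol. One check remains: what do the two barriers come to at the level that supplied the geometries? The barrier in electronic energy above the separated molecules at B3LYP-D3(BJ)/def2-SVP in the gas phase for the trifluoromethyl member, 5.7 kcal/mol, is lower than that for the hydroxymethyl member, 10.5 kcal/mol.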